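How far along its path does the saddle point of the step `O=[c:2]1[o:7][n:9][c:4](-[c:3]2cccc(OC(F)(F)F)c2)[o:8]1>>O=[C:2]=[O:7].FC(F)(F)Oc1ccc[c:3]([N:9]=[C:4]=[O:8])c1` lie, and where does that stand among the steps of its class?

The bonds to be made and broken are four: C3-N9 forms, while C3-C4, N9-O7 and C2-O8 break. The step drawn here, read from left to right, is a loss of carbon dioxide from a dioxazolone to an isocyanate (the Lossen type).

The reactant `O=[c:2]1[o:7][n:9][c:4](-[c:3]2cccc(OC(F)(F)F)c2)[o:8]1` holds a five-membered ring made of C2, O7, N9, C4 and O8. C2 is the carbonyl carbon of this ring: it carries an exocyclic oxygen and is bonded to the two ring oxygens, O7 and O8. C4 is bonded to O8 and N9 inside the ring and, outside it, to C3. N9 sits between O7 and C4 and carries no substituent. None of the five ring atoms bears a hydrogen, and C2 bears nothing but oxygen.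

C3 is a carbon of a benzene ring, so the group on C4 is an aryl group. That benzene ring carries one substituent, a trifluoromethoxy group, meta to C3. The two ring carbons next to C3 each bear a hydrogen.

Now the step, read from the atoms. N9-O7 and C2-O8 both break, so the five-membered ring opens at two places and comes apart into two fragments. One fragment holds C2, O7 and the exocyclic oxygen. It leaves as carbon dioxide, `O=[C:2]=[O:7]`, and O7-C2 rises to a double bond. The other fragment holds N9, C4, O8 and the aryl group. In this fragment C3-C4 breaks and C3-N9 forms, so the aryl group passes from C4 to the neighbouring N9. C4-O8 rises to a double bond. The product is the isocyanate `[O:8]=[C:4]=[N:9][c:3]1cccc(OC(F)(F)F)c1`, in which N9 bears the aryl group and C4 is bonded to N9 and O8 alone. C3 is the one atom of the benzene ring with bonds that change, and the trifluoromethoxy group stands meta to C3 on both sides of the arrow.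

Energies are electronic, at B3LYP-D3(BJ)/def2-SVP in the gas phase, counted from the minimum at the reactant end of the path; how far a bond has come means the share made of its change in Wiberg bond order between the path's two ends. The step has a barrier of 42.5 kcal/mol and a reaction energy of -46.7 kcal/mol. The saddle point in numbers: C3-N9 2.16 Å (bond order 0.16), C3-C4 1.53 Å (bond order 0.85), N9-O7 1.92 Å (bond order 0.35) and C2-O8 2.18 Å (bond order 0.17). 45%: so far, on the mean, the four forming and breaking bonds have come at the saddle point; over 65 steps of the class, computed alike, the median is 45%, and the middle eight tenths run from 44% to 46%: this step lies at that median. Halved at the median of their reaction energies, -46.0 kcal/mol, these steps show a median of 45% at the saddle points of the more downhill half and of 46% in the other half: in this class the two halves do not part clearly; this step is of the more downhill half. Three classes computed alike, in the order of their median reaction energies, each with that median and with the median of how far the bonds have come at its saddle points: this step's own class, 65 steps: -46.0 kcal/mol, 45%; 53 steps of the kind a [2+2] cycloaddition of a ketene with an alkene to a cyclobutanone: -28.4 kcal/mol, 41%; 128 steps of the kind a loss of dihydrogen from a five-membered ring (a 1,4-elimination across the ring): +10.1 kcal/mol, 47%.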